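First the drawing, the way the forecaster met it: `[CH:9]#[N+:8][S-:1].CC(C)(C)C(=O)[CH:7]=[CH2:6]>>CC(C)(C)C(=O)[C@H:7]1[CH:9]=[N:8][S:1][CH2:6]1`. The forecaster thought of a reactive dipole meeting an activated alkene.

As drawn, from left to right, this step is a 1,3-dipolar cycloaddition of a nitrile sulfide to an alkene.

Partner A is `[CH:9]#[N+:8][S-:1]`, which bears S1, N8 and C9, and partner B is `[CH2:6]=[CH:7]C(=O)C(C)(C)C`, which bears C6 and C7. I read the drawing atom by atom. In partner A the chain runs S1, N8, C9. N8 carries the formal positive charge and S1 the formal negative one. C9 carries one hydrogen. In partner B the double bond joins C7 and C6. C6 is the bare methylene end. C7 bears the ketone, and a tert-butyl group stands on the carbonyl carbon. Now the right side of the arrow. C9 is bonded to C7, and S1 is bonded to C6. The product is a five-membered ring. So two bonds must form: C9-C7 and S1-C6. C7-C6 drops to a single bond. C9-N8 goes from triple to double as drawn. The ketone and the tert-butyl group stay on C7 as a side chain. That much I can commit to from the structures alone.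

Now I follow the forecaster's reasoning. The forecaster reasoned that the ketone on C7 would pull electron density out of the alkene. That should make partner B a good match for the dipole. The forecaster concluded that such a pair should react readily, and it fixed a figure for the barrier. Next came the geometry. The forecaster reasoned that large sulfur forms long bonds, so S1-C6 should be the longer forming bond at the saddle point. It expected both forming bonds to be still some way from their final values. That should mean an early transition state for an exothermic ring closure.

I stop there and turn to the calculation. I take the geometry in front of the energy, and I begin with the carbon-carbon bond. The optimised structure pairs C9-C7 at 1.53 Å at the product end of the path with C9-C7 at 2.35 Å at the transition state. The forecast of 2.25 Å for C9-C7 is 0.10 Å shorter than the calculated value and counts as a hit.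

Now the carbon-sulfur bond. Here the calculation sets S1-C6 at 1.85 Å at the product end of the path beside S1-C6 at 2.62 Å at the transition state. As for this second distance, the forecast of 2.50 Å for S1-C6 is 0.12 Å shorter than the calculated value and counts as a hit.

Does the path stop anywhere on the way? The path has a single stage.

How far have the bonds come? I need a measure for that. The bond orders are of Wiberg's kind, in the IAO basis and the charges are IAO charges, at B3LYP-D3(BJ)/def2-SVP. The two new bonds stand at C9-C7 with a bond order of 0.23 at the transition state and S1-C6 with a bond order of 0.31. The two old bonds stand at C9-N8 with a bond order of 2.26 and C7-C6 with a bond order of 1.59. I convert the new ones into progress. C9-C7 has covered 24% of the way to its product bond order, and S1-C6 has covered 32% of the way to its product bond order. The two forming bonds have made 28% of their change in bond order on average, and the structure has a synchronicity of 0.85 at the transition state. The blind forecast that the transition state would be early holds: this is an early transition state.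

Where does the charge go? Partner A has given up 0.09 e of charge at the transition state, and partner B has taken up 0.09 e of charge at the transition state. On the sulfur atom I compare a charge of -0.11 e on S1 at the reactant end of the path with a charge of 0.09 e on S1 at the transition state.

The frontier orbitals come next. The gap from the HOMO of partner A to the LUMO of partner B at B3LYP-D3(BJ)/def2-SVP, 4.6 eV, is smaller than the gap from the HOMO of partner B to the LUMO of partner A at B3LYP-D3(BJ)/def2-SVP, 6.1 eV.

Now I need energies, so I fix the convention. Barriers are counted from the separated molecules; unless something else is named they are given in electronic energy, in the gas phase, at ωB97M-V/def2-TZVP//B3LYP-D3(BJ)/def2-SVP. Across the whole step the calculation gives a reaction energy of -51.6 kcal/mol in electronic energy between the separate, relaxed molecules of the two sides at ωB97M-V/def2-TZVP//B3LYP-D3(BJ)/def2-SVP in the gas phase.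

Then the price of the shapes at the saddle point. The electronic distortion energy of partner B at B3LYP-D3(BJ)/def2-SVP in the gas phase, 5.0 kcal/mol, is smaller than that of partner A, 12.3 kcal/mol. Against that price stands an electronic interaction energy of -15.2 kcal/mol between the two distorted partners at the transition state at B3LYP-D3(BJ)/def2-SVP in the gas phase.

Now the climb itself. One figure for it is a 2.0 kcal/mol barrier in electronic energy above the separated molecules at B3LYP-D3(BJ)/def2-SVP in the gas phase. The figure I settle on is a 6.2 kcal/mol barrier in electronic energy above the separated molecules at ωB97M-V/def2-TZVP//B3LYP-D3(BJ)/def2-SVP in the gas phase. The blind forecast of 11.0 kcal/mol for the barrier in electronic energy above the separated molecules at ωB97M-V/def2-TZVP//B3LYP-D3(BJ)/def2-SVP in the gas phase lies 4.8 kcal/mol over the calculated value.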